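`CO/[C:1](=[N:9]\C)[N-:3][N+:6]#[C:7]C(C)(C)C`

In the open chain as drawn, C1 carries a methoxy group and is doubly bonded to N9, and N9 carries a methyl group. C1 is also bonded to N3, the atom with the formal negative charge. N3 is bonded to N6, the atom with the formal positive charge, and N6 is triply bonded to C7. C7 carries a tert-butyl group.

What do these atoms do? As drawn, the step is `CO/[C:1](=[N:9]\C)[N-:3][N+:6]#[C:7]C(C)(C)C>>CO[c:1]1[n:9](C)[c:7](C(C)(C)C)[n:6][n:3]1`. C7-N9 forms, and no bond is drawn as broken. The methoxy group stays on C1, the methyl group on N9 and the tert-butyl group on C7. The ring of the product has five atoms, and the two formal charges of the chain are gone. In a drawing of that ring with localised bonds, N3-C1 rises to a double bond, C1-N9 drops to a single bond and N6-C7 drops to a double bond.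

The step drawn here, read from left to right, is a ring closure of an N-imidoyl nitrile imine to a 4H-1,2,4-triazole.

How high is the climb to the saddle point of this closure? Here the level is ωB97M-V/def2-TZVP//B3LYP-D3(BJ)/def2-SVP in the gas phase, energies are told in electronic energy and a barrier is measured from the reactant at its lowest located minimum, save where something else is named. The closure has a 3.2 kcal/mol barrier in electronic energy above the reactant at its lowest located minimum at ωB97M-V/def2-TZVP//B3LYP-D3(BJ)/def2-SVP in the gas phase.

Where does the count begin? One molecule enters the step, so there are no separated partners to start from. The path itself offers a starting point of its own. Counted from there, the closure has a 3.2 kcal/mol barrier in electronic energy above the minimum at the reactant end of the path at ωB97M-V/def2-TZVP//B3LYP-D3(BJ)/def2-SVP in the gas phase.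

What happens to the barrier when the same geometries go to other levels? One set of structures, the saddle point and the minima on both sides as optimised at B3LYP-D3(BJ)/def2-SVP, gives a barrier in electronic energy above the reactant at its lowest located minimum in the gas phase of 4.9 kcal/mol at B3LYP-D3(BJ)/def2-SVP, 4.7 kcal/mol at B3LYP-D3(BJ)/def2-TZVP, 4.6 kcal/mol at PBE0-D3(BJ)/def2-TZVP, 3.9 kcal/mol at ωB97X-D/6-311+G(d,p) and 3.2 kcal/mol at ωB97M-V/def2-TZVP.

How does each of these stand against the level of the geometry itself? For the first pair, from B3LYP-D3(BJ)/def2-SVP to B3LYP-D3(BJ)/def2-TZVP//B3LYP-D3(BJ)/def2-SVP the barrier, counted from the reactant at its lowest located minimum, moves by 0.2 kcal/mol: the two values count as about the same; both barriers are in electronic energy in the gas phase. For the second pair, from B3LYP-D3(BJ)/def2-SVP to PBE0-D3(BJ)/def2-TZVP//B3LYP-D3(BJ)/def2-SVP the barrier, counted from the reactant at its lowest located minimum, moves by 0.3 kcal/mol: the two values count as about the same; both barriers are in electronic energy in the gas phase. Then comes the third pair, and from B3LYP-D3(BJ)/def2-SVP to ωB97X-D/6-311+G(d,p)//B3LYP-D3(BJ)/def2-SVP the barrier, counted from the reactant at its lowest located minimum, moves by 1.0 kcal/mol: the two values count as about the same; both barriers are in electronic energy in the gas phase.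

Does a continuum around the molecule move the barrier? For one medium, the barrier, counted from the reactant at its lowest located minimum, moves by 0.9 kcal/mol on the way from the gas phase into a conductor-like polarizable continuum model of acetonitrile, at B3LYP-D3(BJ)/def2-SVP, in electronic energy: the two values count as about the same. For a second medium, the barrier, counted from the reactant at its lowest located minimum, moves by 0.5 kcal/mol on the way from the gas phase into a conductor-like polarizable continuum model of toluene, at B3LYP-D3(BJ)/def2-SVP, in electronic energy: the two values count as about the same. A second model of that medium gives its own figure, and the barrier, counted from the reactant at its lowest located minimum, moves by 0.6 kcal/mol on the way from the gas phase into the SMD (solvation model based on density) continuum model of toluene, at B3LYP-D3(BJ)/def2-SVP, in electronic energy: the two values count as about the same.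

Where does the step lead? It ends in the ring `COc1nnc(C(C)(C)C)n1C`.

The step has a -50.4 kcal/mol reaction energy in electronic energy between the minima at the two ends of the path at B3LYP-D3(BJ)/def2-SVP in the gas phase.

It has a -57.1 kcal/mol reaction energy in electronic energy between the minima at the two ends of the path at ωB97M-V/def2-TZVP//B3LYP-D3(BJ)/def2-SVP in the gas phase.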